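`CC(C)[C:9]1=[C:4](C(F)(F)F)[CH2:6][N:3]=[N:1][CH2:8]1`

What does exchanging the isopropyl group on C9 for a 3-cyanophenyl group do to the loss of dinitrogen from this ring?

Both reactants hold the same six-membered ring, with a nitrogen-nitrogen double bond between two methylene groups. The trifluoromethyl group stands on C4 in both, and the same bonds change in both. C6-N3 and C8-N1 break, dinitrogen leaves, and a diene remains. C6-C4 rises to a double bond, C9-C8 rises to a double bond, N1-N3 rises to a triple bond, and C4-C9 drops to a single bond. The one difference is the group on C9: isopropyl in `CC(C)[C:9]1=[C:4](C(F)(F)F)[CH2:6][N:3]=[N:1][CH2:8]1`, 3-cyanophenyl in `N#Cc1cccc([C:9]2=[C:4](C(F)(F)F)[CH2:6][N:3]=[N:1][CH2:8]2)c1`. C9 itself forms no new bond and breaks none, but its two ring bonds to carbon change order, and it stands directly beside C8, an atom that breaks away from nitrogen.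

This leaves three questions. What happens to the barrier? How do C8-N1 and C6-N3 compare at each transition state? Where does each reaction end?

The level is ωB97M-V/def2-TZVP//B3LYP-D3(BJ)/def2-SVP in the gas phase and the energies are given in electronic energy, unless something else is named; a barrier is counted from the reactant at its lowest located minimum. For the barrier, the calculation finds that from the isopropyl member to the 3-cyanophenyl member the barrier in electronic energy above the reactant at its lowest located minimum at ωB97M-V/def2-TZVP//B3LYP-D3(BJ)/def2-SVP in the gas phase goes down by 1.1 kcal/mol, from 13.6 kcal/mol to 12.5 kcal/mol.

The bond orders are of Wiberg's kind, in the IAO basis and the charges are IAO charges, at B3LYP-D3(BJ)/def2-SVP. C8 is the ring carbon beside C9. The bond to ask about now is C8-N1. In the optimised structures, C8-N1 at the transition state of the 3-cyanophenyl member, 1.84 Å, is shorter than that bond at the transition state of the isopropyl member, 1.88 Å.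

What about C6-N3, at the other end of the nitrogen pair, and the charges on the atoms around both breaking bonds? The two members are about the same in the C6-N3 distance, the charge on C6, the charge on C8, the charge on N1 and the charge on N3, all at the transition state.

Now the two breaking bonds within each member. C6-N3 at the transition state of the isopropyl member, 1.81 Å, is shorter than C8-N1, 1.88 Å, and C8-N1 and C6-N3 are about equally far along at the transition state of the isopropyl member. C6-N3 at the transition state of the 3-cyanophenyl member, 1.83 Å, and C8-N1, 1.84 Å, are about the same, and at the transition state of the 3-cyanophenyl member, C8-N1 and C6-N3 are about equally far along.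

Where on the path does each saddle point stand? The transition state of the isopropyl member is central, and the transition state of the 3-cyanophenyl member is early.

Each reaction ends in its diene and dinitrogen. For that end point, the reaction energy in electronic energy between the separate, relaxed molecules of the two sides at ωB97M-V/def2-TZVP//B3LYP-D3(BJ)/def2-SVP in the gas phase for the 3-cyanophenyl member, -36.5 kcal/mol, is lower than that for the isopropyl member, -34.4 kcal/mol.

Finally, the barriers again: the barrier in electronic energy above the reactant at its lowest located minimum at B3LYP-D3(BJ)/def2-SVP in the gas phase for the isopropyl member, 10.7 kcal/mol, and that for the 3-cyanophenyl member, 10.3 kcal/mol, are about the same.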